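What sits on the reacting atoms in `CC[C@:3]1(C=O)[CH2:1][C:8](=O)[O:2]1>>CC[C:3](C=O)=[O:2].O=[C:8]=[CH2:1]`? C3 bears an ethyl group and a formyl group, and it is bonded to C1 and to O2. C1 is a methylene. C8 is the acyl carbon, joined to C1 and O2 and carrying its own carbonyl oxygen. The ring of `CC[C@:3]1(C=O)[CH2:1][C:8](=O)[O:2]1` has four atoms. What must change? C1-C3 breaks and O2-C8 breaks, while C1-C8 rises to a double bond and C3-O2 rises to a double bond. As drawn, from left to right, this step is a [2+2] cycloreversion of a beta-lactone to a ketene and a carbonyl compound.

What could be said before any calculation? The forecaster thought the ketene fragment high in energy. The forecaster reasoned that the two adjacent carbonyls left at C3 would repel each other. Two single bonds traded for two double bonds should be an unfavourable exchange, and the forecaster concluded that the step would run uphill. The forecaster reasoned that a step breaking two bonds should cost more than its reaction energy.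

What has to be known before a barrier means anything? Its kind of energy, its zero and its level. What follows is electronic energy at ωB97M-V/def2-TZVP on geometries from B3LYP-D3(BJ)/def2-SVP in the gas phase wherever nothing else is named, with each barrier counted from the reactant at its lowest located minimum. So how high is the saddle point? In the calculation, the step needs a barrier of 57.2 kcal/mol in electronic energy above the reactant at its lowest located minimum at ωB97M-V/def2-TZVP//B3LYP-D3(BJ)/def2-SVP in the gas phase. The blind forecast of 47.0 kcal/mol for the barrier in electronic energy above the reactant at its lowest located minimum at ωB97M-V/def2-TZVP//B3LYP-D3(BJ)/def2-SVP in the gas phase came out 10.2 kcal/mol too low.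

Is the bare electronic number the one to quote? Zero-point motion is the first thing to ask about. Next comes a barrier of 54.5 kcal/mol in electronic energy with zero-point energy above the reactant at its lowest located minimum at ωB97M-V/def2-TZVP//B3LYP-D3(BJ)/def2-SVP in the gas phase. What of the thermal terms? The answer here is a barrier of 54.9 kcal/mol in enthalpy above the reactant at its lowest located minimum at ωB97M-V/def2-TZVP//B3LYP-D3(BJ)/def2-SVP in the gas phase. And once entropy enters? The harmonic answer is a barrier of 53.9 kcal/mol in free energy (harmonic, 1 atm) above the reactant at its lowest located minimum at ωB97M-V/def2-TZVP//B3LYP-D3(BJ)/def2-SVP in the gas phase.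

Can soft vibrations be trusted in that treatment? The treatment of low modes after Grimme gives each vibration an entropy between that of a harmonic oscillator and that of a free rotor, closer to the rotor the softer the vibration, while zero-point energy and enthalpy stay harmonic. Applied to this step, it gives a barrier of 54.0 kcal/mol in free energy (low modes after Grimme, 1 atm) above the reactant at its lowest located minimum at ωB97M-V/def2-TZVP//B3LYP-D3(BJ)/def2-SVP in the gas phase. The standard state remains to be checked. Here the calculation has a barrier of 53.9 kcal/mol in free energy (harmonic, 1 M) above the reactant at its lowest located minimum at ωB97M-V/def2-TZVP//B3LYP-D3(BJ)/def2-SVP in the gas phase, alongside a barrier of 54.0 kcal/mol in free energy (low modes after Grimme, 1 M) above the reactant at its lowest located minimum at ωB97M-V/def2-TZVP//B3LYP-D3(BJ)/def2-SVP in the gas phase.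

Where does the step lead, then? A first answer is a reaction energy of 25.9 kcal/mol in electronic energy between the minima at the two ends of the path at B3LYP-D3(BJ)/def2-SVP in the gas phase. A second answer is a reaction energy of 27.9 kcal/mol in electronic energy between the minima at the two ends of the path at ωB97M-V/def2-TZVP//B3LYP-D3(BJ)/def2-SVP in the gas phase. A third answer is a reaction energy of 30.2 kcal/mol in electronic energy between the separate, relaxed molecules of the two sides at ωB97M-V/def2-TZVP//B3LYP-D3(BJ)/def2-SVP in the gas phase. The blind forecast of 21.0 kcal/mol for the reaction energy in electronic energy between the separate, relaxed molecules of the two sides at ωB97M-V/def2-TZVP//B3LYP-D3(BJ)/def2-SVP in the gas phase came out 9.2 kcal/mol too low.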